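In the reaction `C[C@@H:4]1[CH:6]=[C:8](C2CC2)[O:1]1>>C/[CH:4]=[CH:6]/[C:8](C1CC1)=[O:1]`, C4 carries a methyl group and one hydrogen, C8 carries a cyclopropyl group, and C6, which stands between them, carries one hydrogen. O1 is bonded to both C4 and C8. The drawn reactant thus holds a ring of four members, three carbons and one oxygen, with one double bond in it. That double bond joins C6 and C8, and C4 is the one stereocentre drawn in the reactant. The cyclopropyl group is a second ring, of three carbons, and it is drawn intact on both sides of the arrow; the methyl group is likewise drawn unchanged.

The product is an open chain. The methyl group stands on C4, C4 is doubly bonded to C6, C6 is singly bonded to C8, and C8 is a ketone carbon that bears the cyclopropyl group and is doubly bonded to O1. The new double bond between C4 and C6 is drawn trans, with the methyl group and C8 on opposite sides, and C4 is a stereocentre no longer.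

Both sides of the arrow hold the same atoms, so the step is an isomerisation: one molecule goes in and one comes out. Reading the two drawings against each other, O1-C4 breaks. C6-C4 rises to a double bond, O1-C8 rises to a double bond, and C8-C6 drops to a single bond. In curly-arrow terms, two electron pairs shift: the pair of the breaking bond passes to the link between C4 and C6, and the second pair of the link between C6 and C8 passes to the link between C8 and O1.

How high is the saddle point that separates these two structures? Energies are electronic, at B3LYP-D3(BJ)/def2-SVP; the barrier is counted from the minimum at the reactant end of the path; each number in a solvent rests on single points at the gas-phase geometries and is set against the gas phase; 0.5 kcal/mol or less counts as about the same. The calculation finds a barrier of 22.2 kcal/mol in the gas phase. Acetonitrile lowers the barrier by 1.5 kcal/mol in the conductor-like model and lowers it by 1.1 kcal/mol in SMD. Toluene lowers the barrier by 0.8 kcal/mol in the conductor-like model and lowers it by 0.5 kcal/mol in SMD: the second counts as about the same as in the gas phase. Of the two solvents in the conductor-like model, acetonitrile gives the lower barrier, by 0.7 kcal/mol. The charges are IAO charges. The labelled atoms are O1, C4, C6 and C8 as drawn, the atoms of the reactant's ring: O1-C4 breaks, O1-C8 rises to a double bond, C6-C4 rises to a double bond and C8-C6 drops to a single bond. At the transition state the labelled atoms bear 0.16 e more charge, signs aside, than at the reactant end of the path. Of every 100 steps computed alike whose labelled atoms bear over 0.10 e more charge, signs aside, at the transition state, acetonitrile in the conductor-like model lowers the barrier in 64, leaves it about the same in 21 and raises it in 15: this step is one of the 64 with the lower barrier; in SMD acetonitrile lowers this step's barrier.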